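`COC(=O)[C@@:3]12C[C@@H](c3ncco3)[C@@H:8]([CH:7]=[CH:5]1)[O:6][C:1]2=O`

I start with what is drawn. C3 carries the ester group and is bonded to C1, the lactone carbonyl carbon. C8 carries the lactone oxygen O6. The carbon next to C8 carries the oxazole ring, and a methylene links that carbon back to C3. C5 and C7 form the double bond that joins C3 to C8 on the other side. I write the step down: `COC(=O)[C@@:3]12C[C@@H](c3ncco3)[C@@H:8]([CH:7]=[CH:5]1)[O:6][C:1]2=O>>COC(=O)[C:3]1=[CH:5][CH:7]=[CH:8][C@H](c2ncco2)C1.O=[C:1]=[O:6]`.

As drawn, from left to right, this step is a retro-Diels-Alder loss of carbon dioxide from the bicyclic adduct of a 2-pyrone and an alkene.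

Now I go through the bonds. Two bonds break: C3-C1 and C8-O6. C1 and O6 leave as carbon dioxide. O6-C1 rises to a double bond. C5-C7 drops to a single bond. C3-C5 rises to a double bond. C7-C8 rises to a double bond. I commit to that reading and move on to the energy.

The forecaster reasoned that the ester group would conjugate with the new double bond at C3. It expected this to ease the saddle point somewhat. The forecaster judged the oxazole ring to be mostly a spectator. Opening the bicyclic skeleton should help the barrier and the overall energy. The forecaster reasoned that losing carbon dioxide from such a lactone would still need heating. For the overall energy, the forecaster expected a gain from the very stable carbon dioxide molecule. It expected a further gain from the conjugated diene with its ester. The forecaster reasoned that two sigma bonds would be traded for two pi bonds. The products should lie downhill of the reactant in electronic energy.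

How high is the climb? Barriers are counted from the reactant at its lowest located minimum; unless something else is named they are given in electronic energy, in the gas phase, at ωB97M-V/def2-TZVP//B3LYP-D3(BJ)/def2-SVP. Over the saddle point the calculation finds a barrier in electronic energy above the reactant at its lowest located minimum at ωB97M-V/def2-TZVP//B3LYP-D3(BJ)/def2-SVP in the gas phase that comes to 37.1 kcal/mol. The blind forecast of 28.0 kcal/mol for the barrier in electronic energy above the reactant at its lowest located minimum at ωB97M-V/def2-TZVP//B3LYP-D3(BJ)/def2-SVP in the gas phase lies 9.1 kcal/mol under the calculated value.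

I keep the geometries fixed and change only the method. The barrier in electronic energy above the reactant at its lowest located minimum in the gas phase, always with the saddle point and the minima on both sides as optimised at B3LYP-D3(BJ)/def2-SVP, comes to 30.1 kcal/mol at B3LYP-D3(BJ)/def2-SVP, 29.4 kcal/mol at B3LYP-D3(BJ)/6-31G(d), 38.9 kcal/mol at M06-2X/6-31G(d), 37.3 kcal/mol at ωB97X-D/def2-SVP and 37.1 kcal/mol at ωB97M-V/def2-TZVP. I take these one at a time. I begin with the same functional on another basis set. Set against B3LYP-D3(BJ)/def2-SVP, B3LYP-D3(BJ)/6-31G(d)//B3LYP-D3(BJ)/def2-SVP moves the barrier, counted from the reactant at its lowest located minimum, by 0.7 kcal/mol, which counts as about the same, both in electronic energy in the gas phase. Next comes a different functional on that same basis set. Set against B3LYP-D3(BJ)/def2-SVP, M06-2X/6-31G(d)//B3LYP-D3(BJ)/def2-SVP raises the barrier, counted from the reactant at its lowest located minimum, by 8.8 kcal/mol, both in electronic energy in the gas phase. One more remains, back on the original basis set. Set against B3LYP-D3(BJ)/def2-SVP, ωB97X-D/def2-SVP//B3LYP-D3(BJ)/def2-SVP raises the barrier, counted from the reactant at its lowest located minimum, by 7.2 kcal/mol, both in electronic energy in the gas phase.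

Now I ask where the step leads. The step shows a -8.7 kcal/mol reaction energy in electronic energy between the minima at the two ends of the path at ωB97M-V/def2-TZVP//B3LYP-D3(BJ)/def2-SVP in the gas phase. It also shows a -13.1 kcal/mol reaction energy in electronic energy between the minima at the two ends of the path at B3LYP-D3(BJ)/def2-SVP in the gas phase. The calculation adds a -5.3 kcal/mol reaction energy in electronic energy between the separate, relaxed molecules of the two sides at ωB97M-V/def2-TZVP//B3LYP-D3(BJ)/def2-SVP in the gas phase. The blind forecast of -12.0 kcal/mol for the reaction energy in electronic energy between the separate, relaxed molecules of the two sides at ωB97M-V/def2-TZVP//B3LYP-D3(BJ)/def2-SVP in the gas phase lies 6.7 kcal/mol under the calculated value.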